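Which bonds have to change in `N#Cc1cccc([C@H:4]2[CH:3]=[CH:1][CH2:8][C:7](=O)[O:6]2)c1>>N#Cc1cccc(/[CH:4]=[CH:3]\[CH:1]=[CH2:8])c1.O=[C:7]=[O:6]`? Two bonds break: C8-C7 and C4-O6. C3-C4 rises to a double bond, C8-C1 rises to a double bond, and O6-C7 rises to a double bond, while C1-C3 drops to a single bond. The step drawn here, read from left to right, is a retro-hetero-Diels-Alder loss of carbon dioxide from a 3,6-dihydro-2-pyranone to a diene.

What has to be known before anyone quotes a height for this step? Which kind of energy is meant, from which point does the count start, and does the number move when either of these changes? A careful reader fixes the terms before accepting any figure. Energies are given in electronic energy at ωB97M-V/def2-TZVP//B3LYP-D3(BJ)/def2-SVP in the gas phase, unless something else is named, and a barrier is counted from the reactant at its lowest located minimum.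

With those terms agreed, how high is the saddle point? The calculation finds a barrier in electronic energy above the reactant at its lowest located minimum at ωB97M-V/def2-TZVP//B3LYP-D3(BJ)/def2-SVP in the gas phase that comes to 46.0 kcal/mol. That figure leaves out vibrations. The first thing to add is zero-point energy. With it comes a barrier in electronic energy with zero-point energy above the reactant at its lowest located minimum at ωB97M-V/def2-TZVP//B3LYP-D3(BJ)/def2-SVP in the gas phase that comes to 43.5 kcal/mol. And once heat terms are admitted, what of the enthalpy? Next in line stands a barrier in enthalpy above the reactant at its lowest located minimum at ωB97M-V/def2-TZVP//B3LYP-D3(BJ)/def2-SVP in the gas phase that comes to 43.7 kcal/mol. Free energy is the next demand, with every vibration treated as harmonic. Here the saddle point lies at a barrier in free energy (harmonic, 1 atm) above the reactant at its lowest located minimum at ωB97M-V/def2-TZVP//B3LYP-D3(BJ)/def2-SVP in the gas phase that comes to 44.3 kcal/mol.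

Does the treatment of the low modes change the answer? In the treatment after Grimme, each vibration's entropy lies between that of a harmonic oscillator and that of a free rotor, the softer the vibration the closer to the rotor, while zero-point energy and enthalpy stay harmonic. Applied to this saddle point, it brings a barrier in free energy (low modes after Grimme, 1 atm) above the reactant at its lowest located minimum at ωB97M-V/def2-TZVP//B3LYP-D3(BJ)/def2-SVP in the gas phase that comes to 43.7 kcal/mol. Does the standard state matter as well? The harmonic treatment now stands at a barrier in free energy (harmonic, 1 M) above the reactant at its lowest located minimum at ωB97M-V/def2-TZVP//B3LYP-D3(BJ)/def2-SVP in the gas phase that comes to 44.3 kcal/mol. Beside it comes a barrier in free energy (low modes after Grimme, 1 M) above the reactant at its lowest located minimum at ωB97M-V/def2-TZVP//B3LYP-D3(BJ)/def2-SVP in the gas phase that comes to 43.7 kcal/mol.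

From where is the climb counted? The path begins at a minimum of its own, at its reactant end, and that minimum is a starting point in its own right. Here the climb comes out as a barrier in electronic energy above the minimum at the reactant end of the path at ωB97M-V/def2-TZVP//B3LYP-D3(BJ)/def2-SVP in the gas phase that comes to 46.0 kcal/mol.

Where does the step lead? At the other end stand `C=C/C=C\c1cccc(C#N)c1` and `O=C=O`. One figure for the step is a -1.8 kcal/mol reaction energy in electronic energy between the minima at the two ends of the path at B3LYP-D3(BJ)/def2-SVP in the gas phase. The second figure is a 1.0 kcal/mol reaction energy in electronic energy between the minima at the two ends of the path at ωB97M-V/def2-TZVP//B3LYP-D3(BJ)/def2-SVP in the gas phase.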